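The cyclobutyl member starts from `[O:8]=[C:6]1[O:5][C:9](c2ccccc2)=[C:3](C2CCC2)[C:10]1=[O:4]` and the 1,3-dioxolan-2-yl member from `[O:8]=[C:6]1[O:5][C:9](c2ccccc2)=[C:3](C2OCCO2)[C:10]1=[O:4]`, each a five-membered ring. C9 carries a phenyl group, C6 and C10 are carbonyl carbons, O5 joins C6 to C9, and C3, between C9 and C10, carries the group that varies. In the step as drawn, O5-C6 and C6-C10 break, C6 leaves with O8 as carbon monoxide, and a ketene remains: `[O:4]=[C:10]=[C:3]([C:9](=[O:5])c1ccccc1)C1CCC1` from the one and `[O:4]=[C:10]=[C:3]([C:9](=[O:5])c1ccccc1)C1OCCO1` from the other. The varied group therefore stands on an atom with no breaking bond of its own, yet both of its ring bonds are involved: C3-C10 rises to a double bond and C3-C9 drops to a single bond, while elsewhere O5-C9 rises to a double bond and C6-O8 to a triple bond.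

The forecaster pictured C3 taking on electron-rich character as the ring opened. The forecaster reasoned that a group on C3 able to drain electron density inductively should stabilize that charge. The forecaster judged the 1,3-dioxolan-2-yl group inductively withdrawing at its point of attachment, an acetal carbon flanked by two oxygens. The forecaster thought the cyclobutyl group a plain, mildly donating alkyl ring that would do nothing special for C3. It expected the 1,3-dioxolan-2-yl member to have the lower barrier, and it guessed a gap set by a second-order inductive effect passed through one bond.

Barriers are counted from the reactant at its lowest located minimum; unless something else is named they are given in electronic energy, in the gas phase, at ωB97M-V/def2-TZVP//B3LYP-D3(BJ)/def2-SVP. On the direction of the effect, the blind forecast that the 1,3-dioxolan-2-yl member would have the lower barrier holds: the barrier in electronic energy above the reactant at its lowest located minimum at ωB97M-V/def2-TZVP//B3LYP-D3(BJ)/def2-SVP in the gas phase for the cyclobutyl member, 32.2 kcal/mol, is higher than that for the 1,3-dioxolan-2-yl member, 31.1 kcal/mol. The blind forecast of 1.5 kcal/mol for the gap by which the 1,3-dioxolan-2-yl member would lie below the other, both barriers taken in electronic energy above the reactant at its lowest located minimum at ωB97M-V/def2-TZVP//B3LYP-D3(BJ)/def2-SVP in the gas phase, came out 0.4 kcal/mol too large, which counts as a hit. Across the change on C3, the barrier in electronic energy above the reactant at its lowest located minimum at ωB97M-V/def2-TZVP//B3LYP-D3(BJ)/def2-SVP in the gas phase of the 1,3-dioxolan-2-yl member lies 1.1 kcal/mol below that of the cyclobutyl member.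

The transition states come next. By bond order is meant the Wiberg bond order in the IAO basis, by charge the IAO charge, at B3LYP-D3(BJ)/def2-SVP. The bonds to look at are the two that break, O5-C6 and C6-C10. For the cyclobutyl member, O5-C6 is further along than C6-C10 at the transition state of the cyclobutyl member. Set beside each other, the two members are about the same in the mean share of their change in bond order that the two breaking bonds have made, the charge on O5, the charge on C6, the charge on C10 and the synchronicity, all at the transition state. On the position along the path, the transition state is late in both members.

The end of the step can then be read from the two sides of the reaction: the reaction energy in electronic energy between the separate, relaxed molecules of the two sides at ωB97M-V/def2-TZVP//B3LYP-D3(BJ)/def2-SVP in the gas phase for the cyclobutyl member, 15.9 kcal/mol, and that for the 1,3-dioxolan-2-yl member, 15.3 kcal/mol, are about the same. Last comes the functional used for the geometries: the barrier in electronic energy above the reactant at its lowest located minimum at B3LYP-D3(BJ)/def2-SVP in the gas phase for the cyclobutyl member, 34.2 kcal/mol, is higher than that for the 1,3-dioxolan-2-yl member, 32.4 kcal/mol.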